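Problem. An N-alkenyl urea falls apart into an N-alkenyl hydroxylamine and isocyanic acid: `C=[C:3](C)[NH:1][C:5](=O)[N:8](C)O>>C=[C:3](C)[N:8](C)O.O=[C:5]=[NH:1]`. How high is the barrier of this step, and what is its reaction energy? Give both in the following convention. The RGD1 data set reports no path followed from this saddle point at a DFT level; it assigned the saddle point to this reaction with a trained classifier. The saddle point and the energies are the set's: electronic energies at B3LYP-D3/TZVP in the gas phase, each side as the set optimised it, each molecule on its own. Ours, at B3LYP-D3(BJ)/def2-SVP on the set's geometries, are the bond orders (Wiberg, IAO basis) and the IAO charges.

Solution. Read the structures side by side. In the reactant `C=[C:3](C)[NH:1][C:5](=O)[N:8](C)O` the alkene carbon C3 is bonded to N1, N1 to the carbonyl carbon C5, and C5 to N8, the nitrogen that carries a methyl and a hydroxyl group. In the products C3 sits on N8 in `C=[C:3](C)[N:8](C)O`, and N1 and C5 belong to `[NH:1]=[C:5]=O`. So N8-C3 forms, while N1-C3 breaks and N8-C5 breaks. The four reacting atoms make a ring of four at the transition state.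

What would one guess from the drawing alone? The forecaster reasoned that an alkene carbon could offer its p orbital to both nitrogens and so would bridge them better than a saturated carbon. The forecaster argued that amide conjugation on both sides of C5 would be given up before the isocyanate double bonds are complete, and that N8 would be a poor nucleophile with its two substituents. From this it expected a high barrier, above that of a plain acyl transfer. For the geometry it expected two stretched bonds to C3 of similar length, with the one to N1 a little shorter than the one to N8.

The calculation gives a barrier of 63.3 kcal/mol above the reactant. The blind forecast of 52.0 kcal/mol for the barrier came out 11.3 kcal/mol too low. The products lie at an 18.5 kcal/mol reaction energy, and for the way back there is a reverse barrier above the separate products that comes to 44.8 kcal/mol.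

Now the ring itself. The optimised saddle point has lengths of 1.63 Å for N8-C3 and 1.84 Å for N1-C3 and 1.58 Å for N8-C5 at the transition state. The guess that N1-C3 would be a little shorter than N8-C3 did not hold, as N1-C3 is the longer of the two. For the new bond, the forecast of 1.98 Å for N8-C3 came out 0.35 Å too long. As to the bond that C3 gives up: the forecast of 1.92 Å for N1-C3 came out 0.08 Å too long, which counts as a hit. On how far the changes have come, the three forming and breaking bonds have made 51% of their change in bond order on average, and the transition state is central.

In short: a barrier of 63.3 kcal/mol above the reactant at B3LYP-D3/TZVP; a reaction energy of 18.5 kcal/mol at B3LYP-D3/TZVP.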